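How high is the barrier of this step, and what does the number depend on? In `C1CC1[N+:3](=[CH2:7])[O-:1].FC(F)(F)C[C:4]#[CH:8]>>FC(F)(F)C[C:4]1=[CH:8][O:1][N:3](C2CC2)[CH2:7]1`, a cyclopropyl group stands on N3, next to the methylene end C7 and the oxygen O1, and a trifluoroethyl group stands on C4 of the alkyne, whose other end, C8, is a terminal carbon.

As drawn, from left to right, this step is a 1,3-dipolar cycloaddition of a nitrone to an alkyne.

Two bonds form, C7-C4 and O1-C8, and they close a ring of five atoms. C7-N3 drops to a single bond, and C4-C8 drops to a double bond.

The forecaster reasoned that the cyclopropyl group would do little electronically. It expected the methylene end to be open to attack, but the linear alkyne carbons would have to bend. The forecaster judged this orientation of the partners to be the less favoured one. The forecaster concluded that the barrier should be that of an unactivated alkyne meeting a nitrone with an alkyl group on nitrogen. For the reaction energy, the forecaster reasoned that the step should be strongly exothermic. It expected two new sigma bonds to replace a pi bond of the alkyne and the pi system of the nitrone. It expected an alkyne to release more energy than an alkene would, since the ring would keep a carbon-carbon double bond.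

Now the numbers: what follows is electronic energy at ωB97M-V/def2-TZVP on geometries from B3LYP-D3(BJ)/def2-SVP in the gas phase, with each barrier counted from the separated molecules, wherever nothing else is named. The calculation gives a barrier of 13.7 kcal/mol above the separated molecules, in electronic energy at ωB97M-V/def2-TZVP//B3LYP-D3(BJ)/def2-SVP in the gas phase. On the height of this climb, the blind forecast of 19.0 kcal/mol for the barrier in electronic energy above the separated molecules at ωB97M-V/def2-TZVP//B3LYP-D3(BJ)/def2-SVP in the gas phase turned out 5.3 kcal/mol too high.

The other kinds of energy come next, on the same saddle point. First comes a barrier of 15.0 kcal/mol above the separated molecules, in electronic energy with zero-point energy at ωB97M-V/def2-TZVP//B3LYP-D3(BJ)/def2-SVP in the gas phase. Then comes a barrier of 14.5 kcal/mol above the separated molecules, in enthalpy at ωB97M-V/def2-TZVP//B3LYP-D3(BJ)/def2-SVP in the gas phase.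

The free energy of activation is the difference in free energy between the transition state and the starting point, the quantity that enters the rate of a step.

Its value here is a barrier of 27.6 kcal/mol above the separated molecules, in free energy (harmonic, 1 atm) at ωB97M-V/def2-TZVP//B3LYP-D3(BJ)/def2-SVP in the gas phase. A different treatment of the low modes gives a barrier of 28.6 kcal/mol above the separated molecules, in free energy (low modes after Grimme, 1 atm) at ωB97M-V/def2-TZVP//B3LYP-D3(BJ)/def2-SVP in the gas phase. A change of standard state gives a barrier of 25.7 kcal/mol above the separated molecules, in free energy (harmonic, 1 M) at ωB97M-V/def2-TZVP//B3LYP-D3(BJ)/def2-SVP in the gas phase. Both changes in one treatment give a barrier of 26.7 kcal/mol above the separated molecules, in free energy (low modes after Grimme, 1 M) at ωB97M-V/def2-TZVP//B3LYP-D3(BJ)/def2-SVP in the gas phase.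

So far every count began at the separated molecules. The two partners also form a complex, and the count can begin at that minimum.

From there the climb is a barrier of 20.1 kcal/mol above the complex of the two partners, in electronic energy at ωB97M-V/def2-TZVP//B3LYP-D3(BJ)/def2-SVP in the gas phase. Beside it stands a barrier of 22.2 kcal/mol above the complex of the two partners, in free energy (low modes after Grimme, 1 M) at ωB97M-V/def2-TZVP//B3LYP-D3(BJ)/def2-SVP in the gas phase.

Last comes where the step leads. The step has a reaction energy of -51.9 kcal/mol between the separate, relaxed molecules of the two sides, in electronic energy at ωB97M-V/def2-TZVP//B3LYP-D3(BJ)/def2-SVP in the gas phase. The blind forecast of -38.0 kcal/mol for the reaction energy in electronic energy between the separate, relaxed molecules of the two sides at ωB97M-V/def2-TZVP//B3LYP-D3(BJ)/def2-SVP in the gas phase turned out 13.9 kcal/mol too high. The path has a reaction energy of -42.5 kcal/mol between the minima at the two ends of the path, in electronic energy at ωB97M-V/def2-TZVP//B3LYP-D3(BJ)/def2-SVP in the gas phase.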